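The ring ligand on ruthenium, the ethylene bridge between its nitrogens, the sulfonyl group and the fluorobenzyl ether on the ketone's aryl ring stay the same on both sides of this step. You asked what this hydrogen handover costs, and the drawing is the place to begin: `C[C:4](c1ccc(OCc2cccc(F)c2)cc1F)=[O:5].[RuH:3]1<-2<-3<-4<-5<-6(<-[NH2:1]CC[N]1S(C)(=O)=O)<-[cH]1[c]2(C(C)C)[cH]6[cH]5[c]3([cH]41)C>>C[C@@H:4](c1ccc(OCc2cccc(F)c2)cc1F)[OH:5].[Ru:3]1<-2<-3<-4<-5<-6([N](S(=O)(=O)C)CC[NH:1]1)<-[cH]1[cH]2[c]6([cH]5[cH]3[c]41C)C(C)C`. At the start Ru3 carries cymene and a mesylated ethylenediamine. The metal also carries H3, while its neighbour N1 carries H1. In kind, the step is a transfer of two hydrogens, one from ruthenium and one from nitrogen, to a carbonyl group. In the drawing C4-H3 and O5-H1 form while Ru3-H3 and N1-H1 break. A neural network potential named OrbMol v2 provided both energies and geometries. At the start and at the end the two molecules lie together as one complex. In the arrangement computed, the aromatic ring on C4 points away from the ring ligand of Ru3.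

The forecaster saw the structures, the type of step, the method and a remark on the start, and no number. The forecaster reasoned that the ring ligand made the metal hydride electron rich, while the mesylated nitrogen withdrew some density and left H3 less hydridic than with a simple diamine. It judged that the sulfonyl group helped by stabilising the electron-poor metal and its flattened nitrogen in the product. It expected the proton to lag behind the hydride, with N1 acidifying H1 only modestly and O5 already held to H1 by a strong hydrogen bond at the start. It reasoned that the ortho fluorine and the para ether largely cancelled, leaving a typical aryl methyl ketone, and that the lost contact between the arene and the ligand's hydrogens raised the barrier slightly. It judged that the barrier mainly reflected moving the hydride across a pre-organised ring, and it pictured a polar saddle, fairly early to central, with the hydride still far from C4 and only modestly stretched away from Ru3. It reasoned that forming the alcohol nearly balanced the loss of the metal-hydride and nitrogen-hydrogen bonds, with the unsaturated product metal stabilised by nitrogen donation and probably by an alcohol hydrogen bond to the sulfonamide or amide region, and it committed to a slightly uphill result.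

Here is what the calculation found. At the transition state the hydride lies nearer to carbon than to the metal but still bridges both, and the proton is on the move. C4-H3 is 1.22 Å in the transition state, and Ru3-H3 stands at 1.98 Å at the saddle point. At the saddle point N1-H1 comes to 1.14 Å, and at the transition state O5-H1 comes to 1.38 Å. The angle Ru3-H3-C4 is 147° in the transition state, and at the transition state the angle N1-H1-O5 comes to 167°. At the saddle point Ru3-N1 comes to 2.10 Å, and at the saddle point O5-C4 comes to 1.33 Å. No bond lengths are given for the start and the end, as too few were checked. The path runs through to the alcohol, and it is less sure that no ion pair, with the hydride alone moved, lies on the way behind a saddle point of its own. Now set the forecast beside those lengths. The guess for C4-H3 in the transition state, 1.55 Å, proved 0.33 Å too long, and for Ru3-H3 at the saddle the forecast stood at 1.73 Å, 0.25 Å too short.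

That leaves the energies. OrbMol v2 imitates ωB97M-V/def2-TZVPD; a small network trained at that level on like steps corrected the electronic energies. The electronic energies include no zero-point energy, and a hydrogen moves in this step. Barriers are counted from the first minimum, in gas-phase electronic energy. The step has a barrier of 18.8 kcal/mol. The barrier is counted from one conformer and arrangement of the partners, and a lower one may exist. The forecast of 10.0 kcal/mol for the barrier came out 8.8 kcal/mol too low. The step ends 5.3 kcal/mol above its start, which leaves a barrier of 13.5 kcal/mol for the way back. On the end minus the start the forecaster gave 2.0 kcal/mol, which is 3.3 kcal/mol too low.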